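The groups on the reacting atoms can be read directly from the drawing: `COC(=O)[N:3]=[N+:4]=[N-:1].C[C:8](C1CC1)=[CH2:2]>>COC(=O)[N:3]1[N:4]=[N:1][CH2:2][C@:8]1(C)C1CC1`. As drawn, from left to right, this step is a 1,3-dipolar cycloaddition of an azide to an alkene. In the azide, N3 carries a methoxycarbonyl group through its carbonyl carbon and is joined to N4, the central nitrogen, which bears the formal positive charge. N1, at the other end of the chain, bears the formal negative charge and has no substituent. In the alkene, C8 carries a methyl group and a cyclopropyl group, whereas C2 is a methylene end with two hydrogens. Two bonds form: N3-C8 joins the acylated nitrogen to the disubstituted alkene carbon, and N1-C2 joins the unsubstituted nitrogen end to the methylene carbon. C8-C2 drops to a single bond, as does N3-N4. The product contains a five-membered ring made up of N3, N4, N1, C2 and C8. In that ring, C8 is a stereocentre, drawn with one configuration and bearing the methyl and cyclopropyl groups. The structures are the gas-phase ones throughout, and a solvent model is laid on them in single-point calculations; all barriers rest on electronic energies from B3LYP-D3(BJ)/def2-SVP; the zero of every barrier is the separated molecules. For this step a barrier of 12.0 kcal/mol in a conductor-like polarizable continuum model of acetonitrile stands beside one of 10.8 kcal/mol in the SMD (solvation model based on density) continuum model of acetonitrile; that makes a shift of -1.2 kcal/mol. With 647 steps of this class counted, the barrier shifts by a median of -1.4 kcal/mol, in eight of ten steps by -1.7 kcal/mol to -1.0 kcal/mol; this step is one of the counted; it lies within that span. When a further step of the class is taken up, to get the barrier in the SMD model of acetonitrile, take 1.4 kcal/mol off the one in the conductor-like model of acetonitrile, plus or minus 0.4 kcal/mol, the span's greatest distance from the median; no error of a continuum model is in that margin, only the spread of the shift. Carried out on this step, the rule gives 12.0 kcal/mol less 1.4 kcal/mol, that is 10.6 kcal/mol; the barrier computed in the SMD model of acetonitrile is 10.8 kcal/mol; the two lie 0.2 kcal/mol apart, inside the margin; the barrier in the conductor-like model of acetonitrile, left as it is, lies 1.2 kcal/mol from the value computed in the SMD model of acetonitrile. On the same geometries the more reliable ωB97M-V/def2-TZVP puts this step's gas-phase barrier 7.7 kcal/mol higher than B3LYP-D3(BJ)/def2-SVP does.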